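The first thought comes at the sight of this drawing: `[N-:5]=[N+:4]=[O:1].COC(=O)C[C:2]#[C:3]C>>COC(=O)C[c:2]1[o:1][n:4][n:5][c:3]1C`. The step drawn here, read from left to right, is a 1,3-dipolar cycloaddition of nitrous oxide to an alkyne. Partner A is `[N-:5]=[N+:4]=[O:1]`, which bears O1, N4 and N5, and partner B is `C[C:3]#[C:2]CC(=O)OC`, which bears C2 and C3.

Let us read the drawing slowly before we pick up any numbers. Two bonds form, O1-C2 and N5-C3, and the new ring has five atoms: O1, N4, N5, C3 and C2. A methylene stands between the ester group and C2, and a methyl group sits on C3.

Now we follow the forecaster from there. The forecaster reasoned that partner A would be a sluggish dipole. It expected the frontier orbitals of partner A to lie far from those of an ordinary alkyne. It also expected a heavy reorganization cost as partner A bends toward the ring. The forecaster judged that partner B would offer no strong activation, since the methylene would insulate the ester group from the triple bond. The forecaster concluded that both of these features would show in the barrier above the complex of the two partners.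

The two new bonds were the next question on the board. The forecaster reasoned that N5 would be the more nucleophilic end of partner A, probably a mistake, since in nitrous oxide that end is usually taken to be the oxygen. It expected N5-C3 to be well advanced at the transition state. The forecaster thought the oxygen end harder and weaker in its interaction at this stage, and it expected O1-C2 to stay the longer of the two. The last question was where the saddle point would sit on the path. The forecaster reasoned that a moderate release of energy and a large reorganization cost would place it in the middle. It concluded that the transition state would be central.

We put the forecast to one side now and turn to the calculation. The level is ωB97M-V/def2-TZVP//B3LYP-D3(BJ)/def2-SVP in the gas phase, the energies are given in electronic energy and a barrier is counted from the complex of the two partners, unless something else is named. The path has a single stage, and its saddle point carries a single imaginary frequency of 449i cm-1.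

We begin with the orbitals of the two partners, since they are what we can draw most easily. For partner A the calculation places the HOMO of partner A at -9.4 eV at B3LYP-D3(BJ)/def2-SVP and the LUMO of partner A at -0.5 eV at B3LYP-D3(BJ)/def2-SVP. Partner B has the HOMO of partner B at -6.9 eV at B3LYP-D3(BJ)/def2-SVP and the LUMO of partner B at 0.2 eV at B3LYP-D3(BJ)/def2-SVP. Setting the two pairs against each other, the gap from the HOMO of partner A to the LUMO of partner B at B3LYP-D3(BJ)/def2-SVP, 9.5 eV, is larger than the gap from the HOMO of partner B to the LUMO of partner A at B3LYP-D3(BJ)/def2-SVP, 6.4 eV.

Next come the energies, and we write them one under the other. For the step as a whole we put down a -41.2 kcal/mol reaction energy at ωB97M-V/def2-TZVP//B3LYP-D3(BJ)/def2-SVP in the gas phase, in electronic energy, between the minima at the two ends of the path. The climb comes in two countings, and we start with a 23.2 kcal/mol barrier at B3LYP-D3(BJ)/def2-SVP in the gas phase, in electronic energy, above the separated molecules. We can split that number into its parts on the board. The 29.5 kcal/mol of electronic energy to distort partner A, the 10.6 kcal/mol of electronic energy to distort partner B and the electronic interaction energy of -16.9 kcal/mol between them add up to the barrier of 23.2 kcal/mol in electronic energy above the separated molecules at B3LYP-D3(BJ)/def2-SVP in the gas phase. The other counting gives a 33.1 kcal/mol barrier at ωB97M-V/def2-TZVP//B3LYP-D3(BJ)/def2-SVP in the gas phase, in electronic energy, above the complex of the two partners. The blind forecast of 30.0 kcal/mol for the barrier in electronic energy above the complex of the two partners at ωB97M-V/def2-TZVP//B3LYP-D3(BJ)/def2-SVP in the gas phase lies 3.1 kcal/mol under the calculated value.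

Now for the geometry of the saddle point, one new bond at a time. The optimised structure has O1-C2 measuring 2.18 Å at the transition state. The forecast of 2.35 Å for O1-C2 is 0.17 Å longer than the calculated value. On the nitrogen side we read N5-C3 measuring 2.05 Å. The forecast of 2.05 Å for N5-C3 is exactly the calculated value and counts as a hit. For scale, we add the finished ring beside these, with O1-C2 measuring 1.34 Å at the product end of the path and N5-C3 measuring 1.38 Å.

Lengths are one ruler, and we want a second one. Charges are IAO charges and bond orders are Wiberg bond orders in the IAO basis, at B3LYP-D3(BJ)/def2-SVP. For the two new bonds, the bond order of N5-C3 at the transition state, 0.36, is larger than that of O1-C2, 0.26. The bonds already present in the partners stand at an O1-N4 bond order of 1.43 at the transition state, an N4-N5 bond order of 2.13 and a C2-C3 bond order of 2.42. We then look at the charge on each partner. Partner A has taken up 0.12 e of charge at the transition state, and partner B has given up 0.12 e of charge at the transition state. We also look at the imaginary mode itself. Of the stretching of the two forming bonds in the imaginary mode, O1-C2 makes up 37%, and of the stretching of the two forming bonds in the imaginary mode, N5-C3 makes up 63%.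

How far along the path have we come at this saddle point? O1-C2 stands at 22% of its change in bond order at the transition state, and N5-C3 stands at 29% of its change in bond order. The two forming bonds have made 26% of their change in bond order on average. The blind forecast that the transition state would be central does not hold: the saddle point is early.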